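Notes to self, starting from the drawing: `CCC(=O)[C:8]1=[C:3](Cl)[CH2:4][N:1]=[N:5][CH2:2]1>>CCC(=O)[C:8]([C:3](Cl)=[CH2:4])=[CH2:2].[N:1]#[N:5]`.

The reactant `CCC(=O)[C:8]1=[C:3](Cl)[CH2:4][N:1]=[N:5][CH2:2]1` is a six-membered ring with two adjacent nitrogen atoms. C8 carries the acyl group, joined through its carbonyl carbon, and C3 carries the chlorine. These two carbons are joined by the ring double bond. Neither substituent sits on a carbon that is bonded to nitrogen. C4 and C2 are the two ring methylene carbons. C4 stands next to the chlorine-bearing C3 and is bonded to N1. C2 stands next to the acyl-bearing C8 and is bonded to N5. N1 and N5 are joined by a double bond and close the ring between those two methylene carbons.

Reading across the arrow, C4-N1 breaks and C2-N5 breaks. Each of the two breaking bonds runs from a methylene carbon to a ring nitrogen. C4-C3 rises to a double bond, C8-C2 rises to a double bond, and C3-C8 drops to a single bond. N5-N1 rises to the triple bond of `N#N`. What is left of the ring is the open chain `[CH2:4]=[C:3](Cl)[C:8](=[CH2:2])C(=O)CC`, four carbons in a row with C2 and C4 as its methylene ends. The acyl group stays on C8 and the chlorine stays on C3.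

The step drawn here, read from left to right, is a retro-Diels-Alder loss of dinitrogen from a 3,6-dihydropyridazine to a diene.

What might one say from the structures alone? The forecaster reasoned that forming dinitrogen should drive the step strongly downhill. It reasoned, mistakenly, that a ring of this type without substituents should need heating; such a ring is known to lose dinitrogen even below room temperature. The forecaster argued that the two substituents should change that barrier only slightly because both would end up on the inner diene carbons. The forecaster thought that the two breaking bonds should differ. It pictured allylic character spreading from the carbon that a stretching bond leaves. It judged the acyl group on C8 a much better stabiliser of that character than the chlorine on C3, which is probably mistaken when C2-N5 stretches, as C8 is then the middle carbon of the allyl unit and the character spreads to C3 instead. The forecaster concluded that C2-N5 should lengthen first and that C4-N1 should follow. The forecaster judged that the strongly exothermic step should have a central transition state. It pictured a single stage with no intermediate.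

Now the path itself. The level is B3LYP-D3(BJ)/def2-SVP in the gas phase and the energies are given in electronic energy, unless something else is named; a barrier is counted from the minimum at the reactant end of the path. By bond order is meant the Wiberg bond order in the IAO basis, by charge the IAO charge.

The things to look at are the two carbon-nitrogen bonds of the ring, their lengths and their orders: at 1% of the stretch of the path in which the bonds change the electronic energy at B3LYP-D3(BJ)/def2-SVP in the gas phase is 2.6 kcal/mol above the minimum at the reactant end of the path, with C4-N1 at 1.58 Å (bond order 0.88), C2-N5 at 1.52 Å (0.93).

Where does the transition state lie? The transition state comes at 32% of the stretch of the path in which the bonds change. How high is it? The climb comes out as an 11.0 kcal/mol barrier in electronic energy above the minimum at the reactant end of the path at B3LYP-D3(BJ)/def2-SVP in the gas phase. Beside it stands a 13.6 kcal/mol barrier in electronic energy above the minimum at the reactant end of the path at ωB97M-V/def2-TZVP//B3LYP-D3(BJ)/def2-SVP in the gas phase. The blind forecast of 29.0 kcal/mol for the barrier in electronic energy above the minimum at the reactant end of the path at B3LYP-D3(BJ)/def2-SVP in the gas phase came out 18.0 kcal/mol too high. On the position of the saddle point, the blind forecast that the transition state would be central holds: judged by how far the bond changes have come, the transition state is central.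

Where along the stretch does each carbon-nitrogen bond stand at the middle of its change? C4-N1 is half changed at 33% of the stretch of the path in which the bonds change. C2-N5 is half changed at 42% of that stretch. Turning to the sequence, the blind forecast that C2-N5 would change before C4-N1 along the path has the numbers leaning against it: they put C4-N1 ahead, though not by enough on every measure for a firm call. The forecast that the path would run in one stage holds: the path runs in one stage.

And beyond the saddle point, what has become of the two carbon-nitrogen bonds? In the calculation, at 74% of the stretch of the path in which the bonds change the electronic energy at B3LYP-D3(BJ)/def2-SVP in the gas phase is 6.6 kcal/mol below the minimum at the reactant end of the path, with C4-N1 at 2.35 Å (bond order 0.11), C2-N5 at 2.22 Å (0.14). The point at 74% of that stretch is not the path's end: its energy stands 22.9 kcal/mol above the minimum at the product end of the path. The step has a reaction energy in electronic energy between the minima at the two ends of the path at B3LYP-D3(BJ)/def2-SVP in the gas phase that comes to -29.5 kcal/mol. With the geometries unchanged, a better level, ωB97M-V/def2-TZVP, gives this step a reaction energy of -36.0 kcal/mol.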